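In the step `C[C:3]1=[C:7](N)C[N:5](C)[C:2](N)=N1>>C[C:3]1([C:7]2(N)C[N:5]2C)N=[C:2]1N`, a methyl group sits on C3 and an amino group on C7, the two carbons joined by a double bond; a second methyl group sits on N5 and a second amino group on C2, which also carries a double bond to the unlabelled ring nitrogen.

The steps of one class all share one pattern of changing bonds between the same elements; in this step a carbon-carbon bond forms, a carbon-nitrogen bond forms, a carbon-nitrogen bond breaks and a carbon-carbon double bond becomes a single bond; the members are steps that start from one molecule, taken from two public data sets and computed anew. The sorting looks at the changing bonds and at which of them share an atom, at nothing beyond in the molecule; the members hold up to 10 non-hydrogen atoms.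

What does the reactant look like around these atoms? It is one six-membered ring, running through C3, C7, a methylene carbon, N5, C2 and the unlabelled nitrogen. C2 is bonded to three nitrogens: N5, the ring nitrogen and the nitrogen of its amino group. Along the ring, the unlabelled nitrogen stands between C3 and C2, and the methylene carbon stands between C7 and N5.

Which bonds have to change on the way to the product? N5-C2 breaks, and the six-membered ring opens there. C2-C3 forms across the unlabelled nitrogen, and N5-C7 forms across the methylene carbon. C7-C3 drops to a single bond. At the saddle point, the reacting atoms C2, C3, C7 and N5 form a ring of four atoms.

What is new in the product `C[N:5]1C[C:7]1(N)[C:3]1(C)N=[C:2]1N`? It has two three-membered rings, linked by C7-C3. One is made of N5, C7 and the methylene carbon, the other of C2, C3 and the unlabelled nitrogen. C3 and C7 each now bear four non-hydrogen atoms, and C2 bears one carbon and two nitrogens.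

On geometries from B3LYP-D3(BJ)/def2-SVP throughout: electronic energies in the gas phase, with barriers from the minimum at the reactant end of the path.

This step's barrier is 91.8 kcal/mol at M06-2X/def2-TZVP and 91.2 kcal/mol at ωB97M-V/def2-TZVP: it moves by -0.6 kcal/mol. Of its class 182 steps are computed alike: for them that move has a median of -1.1 kcal/mol, and eight of ten lie between -2.2 kcal/mol and -0.2 kcal/mol: this step lies inside that span. For a next step of this class computed alike: add the class's median to the barrier at M06-2X/def2-TZVP and allow for 1.1 kcal/mol: in eight of ten or more of these steps the sum lay that near the barrier at ωB97M-V/def2-TZVP. Taken as it is, this step's barrier at M06-2X/def2-TZVP misses the one at ωB97M-V/def2-TZVP by 0.6 kcal/mol; with the median added the sum reads 90.7 kcal/mol and misses by 0.5 kcal/mol: within the allowance. This step is one of the 182 steps counted.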